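`COC[C:7]1=[C:8](OC)[CH2:2][S:4](=O)(=O)[CH2:3]1`

Look at the ring before anything else. It has five atoms: S4, C2, C8, C7 and C3. The sulfur S4 carries two oxygens and sits between two plain methylene carbons, C2 and C3. C2 is joined to C8, which bears a methoxy group. C3 is joined to C7, which bears a methoxymethyl group. C7 and C8 share the ring's double bond. Neither methylene carbon carries a substituent, and both groups stand on the alkene carbons.

The step as drawn is `COC[C:7]1=[C:8](OC)[CH2:2][S:4](=O)(=O)[CH2:3]1>>COC[C:7]([C:8](OC)=[CH2:2])=[CH2:3].O=[S:4]=O`.

As drawn, from left to right, this step is a cheletropic loss of sulfur dioxide from a 3-sulfolene to a diene.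

Two bonds break, C2-S4 and C3-S4, and the sulfur leaves with both its oxygens. C2-C8 rises to a double bond, C7-C3 rises to a double bond, and C8-C7 drops to a single bond. In the product, C8 still has its methoxy group and C7 still has its methoxymethyl group, while C2 and C3 are the two methylene ends.

The saddle point and the minima on both sides were optimised at B3LYP-D3(BJ)/def2-SVP, and every other level here is a single point on those structures. As someone who has to quote a barrier for this step, I have plain questions. How high is it at the level of the geometry? What does each of the other levels do to that number? And what separates the two sides of the equation?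

Barriers are counted from the reactant at its lowest located minimum; unless something else is named they are given in electronic energy, in the gas phase, at B3LYP-D3(BJ)/def2-SVP.

The first two levels to look at share a basis set. In electronic energy in the gas phase, the change from B3LYP-D3(BJ)/def2-SVP to B3LYP/6-31G(d)//B3LYP-D3(BJ)/def2-SVP raises the barrier, counted from the reactant at its lowest located minimum, by 2.7 kcal/mol. For the second of that pair, in electronic energy in the gas phase, the change from B3LYP-D3(BJ)/def2-SVP to B3LYP-D3(BJ)/6-31G(d)//B3LYP-D3(BJ)/def2-SVP raises the barrier, counted from the reactant at its lowest located minimum, by 2.7 kcal/mol. Swapping the basis set alone and keeping the method of the geometry's own level, in electronic energy in the gas phase, the change from B3LYP-D3(BJ)/def2-SVP to B3LYP-D3(BJ)/def2-TZVP//B3LYP-D3(BJ)/def2-SVP raises the barrier, counted from the reactant at its lowest located minimum, by 5.7 kcal/mol. Two other methods remain. With the first of them, in electronic energy in the gas phase, the change from B3LYP-D3(BJ)/def2-SVP to M06-2X/6-31G(d)//B3LYP-D3(BJ)/def2-SVP raises the barrier, counted from the reactant at its lowest located minimum, by 9.8 kcal/mol. With the second, in electronic energy in the gas phase, the change from B3LYP-D3(BJ)/def2-SVP to PBE0-D3(BJ)/def2-TZVP//B3LYP-D3(BJ)/def2-SVP raises the barrier, counted from the reactant at its lowest located minimum, by 12.6 kcal/mol.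

What, then, are the barriers themselves, level by level?

The barrier in electronic energy above the reactant at its lowest located minimum in the gas phase, always with the saddle point and the minima on both sides as optimised at B3LYP-D3(BJ)/def2-SVP, comes to 17.5 kcal/mol at B3LYP-D3(BJ)/def2-SVP, 20.2 kcal/mol at B3LYP/6-31G(d), 20.1 kcal/mol at B3LYP-D3(BJ)/6-31G(d), 23.2 kcal/mol at B3LYP-D3(BJ)/def2-TZVP, 27.3 kcal/mol at M06-2X/6-31G(d) and 30.1 kcal/mol at PBE0-D3(BJ)/def2-TZVP.

What lies between the ring on the left and the diene and sulfur dioxide on the right? The calculation arrives at a reaction energy of 6.6 kcal/mol in electronic energy between the separate, relaxed molecules of the two sides at B3LYP-D3(BJ)/def2-SVP in the gas phase. In the same order of levels, the single points give a reaction energy of 3.1 kcal/mol in electronic energy between the separate, relaxed molecules of the two sides at B3LYP/6-31G(d)//B3LYP-D3(BJ)/def2-SVP in the gas phase and a reaction energy of 10.3 kcal/mol in electronic energy between the separate, relaxed molecules of the two sides at B3LYP-D3(BJ)/6-31G(d)//B3LYP-D3(BJ)/def2-SVP in the gas phase. Next stand a reaction energy of 11.3 kcal/mol in electronic energy between the separate, relaxed molecules of the two sides at B3LYP-D3(BJ)/def2-TZVP//B3LYP-D3(BJ)/def2-SVP in the gas phase and a reaction energy of 13.4 kcal/mol in electronic energy between the separate, relaxed molecules of the two sides at M06-2X/6-31G(d)//B3LYP-D3(BJ)/def2-SVP in the gas phase. The remaining single point gives a reaction energy of 23.6 kcal/mol in electronic energy between the separate, relaxed molecules of the two sides at PBE0-D3(BJ)/def2-TZVP//B3LYP-D3(BJ)/def2-SVP in the gas phase.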